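The forecaster had the two drawn structures, the list of bonds that change, and the method to be used. It had no geometry, no energy and no bond order. The starting material `C[CH2:7][C:3]1(O)[O:1][C:2]1(C)[N:8]=[CH2:9]` is an epoxide, a ring of three atoms made of O1, C2 and C3. C3 carries a hydroxyl group and an ethyl group whose methylene carbon is C7. C2 carries a methyl group and the nitrogen N8, which is doubly bonded to the terminal methylene carbon C9. The product `C[CH2:7][CH2:9]/[N:8]=[C:2](/C)[C:3](O)=[O:1]` is an open chain with a carboxylic acid carbon at C3 and a propyl group on nitrogen. To get from one to the other, C2-O1 breaks, C7-C3 breaks and C9-C7 forms. In the drawings C3-O1 rises to a double bond, C2-N8 rises to a double bond and C9-N8 drops to a single bond.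

The forecaster pictured all of this as one sweep in which a saturated carbon, and not a hydrogen, would be handed across a cyclic array. It reasoned that such a carbon transfer should be costly, since the tetrahedral C7 would have to bridge two centres with poor overlap. The forecaster thought that some help would come from the hydroxyl group on C3, because the carbonyl developing there would be that of a carboxylic acid. It expected further help from the opening of the small ring and from the methyl group on C2, which was thought to support positive character at C2 as the ring opens. The forecaster judged the unsubstituted C9 to be an accessible landing place for the ethyl group. It concluded that the carbon transfer would still set the price of the step.

On geometry, the forecaster reasoned that ring opening should come ahead of the migration and enable it, so that C2-O1 would be stretched but not gone at the top. It expected C9-C7 to be long there, with the migrating carbon roughly midway between its old and new partners. With breaking advanced and forming incomplete, the forecaster assumed a structure near the middle of the path.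

Now the computed result, starting with the geometry at the top of the hill, where the reacting atoms form a ring of six. For the new carbon-carbon bond the optimised structure has C9-C7 at 2.26 Å at the transition state, against C9-C7 at 1.53 Å at the product end of the path. On this distance, the blind forecast of 2.20 Å for C9-C7 at the transition state came out 0.06 Å too short, which counts as a hit. The departing bond of the ethyl group goes from C7-C3 at 1.51 Å at the reactant end of the path to C7-C3 at 1.91 Å at the transition state. The migrating carbon thus sits nearer its old partner C3 than the forecaster's guess of roughly midway had placed it. The epoxide bond starts from C2-O1 at 1.46 Å at the reactant end of the path, and the saddle point shows C2-O1 at 2.29 Å at the transition state. The forecast of 2.00 Å for C2-O1 came out 0.29 Å too short.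

How far has each bond come? A word on the bookkeeping: the charges are IAO charges and the bond orders are of Wiberg's kind, in the IAO basis, at B3LYP-D3(BJ)/def2-SVP. By that measure C2-O1 stands at 91% of its change in bond order at the transition state, while C7-C3 stands at 44% of its change in bond order and C9-C7 stands at 33% of its change in bond order. As for the sequence, along the path C2-O1 changes before C9-C7, and along the path C7-C3 lags behind C2-O1. The bonds that only change order can be read the same way: the calculation finds a bond order of 1.46 for C3-O1 at the transition state, a bond order of 1.76 for C2-N8 and a bond order of 1.43 for C9-N8. The ring oxygen goes from O1 with a charge of -0.45 e at the reactant end of the path to O1 with a charge of -0.55 e at the transition state. The migrating carbon goes from C7 with a charge of -0.25 e at the reactant end of the path to C7 with a charge of -0.34 e at the transition state. On average the three forming and breaking bonds stand at 56% of their change in bond order, with a synchronicity of 0.69 at the transition state. The path runs in one stage. Regarding where the saddle point sits, the blind forecast that the transition state would be central holds: the transition state is central.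

That leaves the energies, and for these barriers are counted from the minimum at the reactant end of the path; unless something else is named they are given in electronic energy, in the gas phase, at ωB97M-V/def2-TZVP//B3LYP-D3(BJ)/def2-SVP. From end to end the step has a reaction energy of -29.4 kcal/mol in electronic energy between the minima at the two ends of the path at ωB97M-V/def2-TZVP//B3LYP-D3(BJ)/def2-SVP in the gas phase. The climb itself comes out as a barrier in electronic energy above the minimum at the reactant end of the path at ωB97M-V/def2-TZVP//B3LYP-D3(BJ)/def2-SVP in the gas phase that comes to 59.0 kcal/mol. Set against that figure, the blind forecast of 42.0 kcal/mol for the barrier in electronic energy above the minimum at the reactant end of the path at ωB97M-V/def2-TZVP//B3LYP-D3(BJ)/def2-SVP in the gas phase came out 17.0 kcal/mol too low.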